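Start with what you can read off the drawings. Take the diene `FC(F)(F)[C:5]([CH:4]=[CH2:7])=[CH2:2]`. C5 carries the trifluoromethyl group and is double-bonded to C2, a methylene end. C5 is also bonded to C4, and C4 is double-bonded to C7, the other methylene end. Now take the imine `CC/[CH:3]=[N:1]/C`. C3 carries an ethyl group and is double-bonded to N1, and N1 carries a methyl group.

Which ends can meet? There are two ways to join them. In the first, C2-C3 and C7-N1 form, and this is the meta connection: `FC(F)(F)[C:5]([CH:4]=[CH2:7])=[CH2:2].CC/[CH:3]=[N:1]/C>>CC[C@@H:3]1[CH2:2][C:5](C(F)(F)F)=[CH:4][CH2:7][N:1]1C`. In the second, C7-C3 and C2-N1 form, and this is the para connection: `FC(F)(F)[C:5]([CH:4]=[CH2:7])=[CH2:2].CC/[CH:3]=[N:1]/C>>CC[C@H:3]1[CH2:7][CH:4]=[C:5](C(F)(F)F)[CH2:2][N:1]1C`. Each connection has an exo and an endo path, four paths in all. The product ring holds six atoms, N1 among them. In every path C3-N1 drops to a single bond, C2-C5 and C4-C7 drop to single bonds, and C5-C4 rises to a double bond.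

Which way should the barriers run? From these structures the forecaster reasoned that the trifluoromethyl group on C5 would make the diene electron-poor. It reasoned that the imine would act as the nucleophilic end through its nitrogen. The forecaster expected that C2 would be the terminus best able to accept electron density, and that the para paths would have the lower barriers. The forecaster argued that the meta paths would bring the ethyl group close to the trifluoromethyl group and would waste the electronic matching. The forecaster reasoned that exo should lie below endo within each pair. The forecaster expected that the barriers would rise from exo para through endo para and exo meta to endo meta.

Unless the sentence names something else, read every energy as electronic energy at ωB97M-V/def2-TZVP on geometries from B3LYP-D3(BJ)/def2-SVP in the gas phase and every barrier as measured from the separated molecules. The blind forecast that the barriers would rise in the order the exo para path, the endo para path, the exo meta path and the endo meta path does not hold: in rising order of the barrier in electronic energy above the separated molecules at ωB97M-V/def2-TZVP//B3LYP-D3(BJ)/def2-SVP in the gas phase: the exo para path, 18.8 kcal/mol; the exo meta path, 21.6 kcal/mol; the endo para path, 22.8 kcal/mol; the endo meta path, 24.6 kcal/mol.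

Now compare the two exo paths: the exo para path is favoured over the exo meta path, of the paths computed. How wide is that gap? The barrier in electronic energy above the separated molecules at ωB97M-V/def2-TZVP//B3LYP-D3(BJ)/def2-SVP in the gas phase of the exo meta path lies 2.8 kcal/mol above that of the exo para path. And the two para paths? The barrier in electronic energy above the separated molecules at ωB97M-V/def2-TZVP//B3LYP-D3(BJ)/def2-SVP in the gas phase of the endo para path lies 4.0 kcal/mol above that of the exo para path. And the products? In rising order of the reaction energy in electronic energy between the separate, relaxed molecules of the two sides at ωB97M-V/def2-TZVP//B3LYP-D3(BJ)/def2-SVP in the gas phase: the endo meta path, -36.0 kcal/mol, and the exo meta path, -36.0 kcal/mol, and the endo para path, -35.7 kcal/mol, and the exo para path, -35.7 kcal/mol, about the same.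

Let us go inside the transition states. For what comes next, by bond order is meant the Wiberg bond order in the IAO basis, by charge the IAO charge, at B3LYP-D3(BJ)/def2-SVP. Where do they sit on the path? The transition state is early in all four paths. How far have the new bonds come? C7-C3 has made 16% of its change in bond order at the transition state of the exo para path, and C2-N1 has made 53% of its change in bond order. Put those two side by side: C2-N1 is further along than C7-C3 at the transition state of the exo para path. Now the other exo path: C2-C3 has made 23% of its change in bond order at the transition state of the exo meta path, and C7-N1 has made 50% of its change in bond order. Again you can compare the pair: C7-N1 is further along than C2-C3 at the transition state of the exo meta path. Then come the endo paths. C7-C3 has made 24% of its change in bond order at the transition state of the endo para path, and C2-N1 has made 51% of its change in bond order. Here too, at the transition state of the endo para path, C2-N1 is further along than C7-C3. C2-C3 has made 35% of its change in bond order at the transition state of the endo meta path, and C7-N1 has made 44% of its change in bond order.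

Now look at the charges. The exo paths show C3 with a charge of 0.02 e at the transition state of the exo para path and C3 with a charge of 0.01 e at the transition state of the exo meta path. The endo paths show C3 with a charge of 0.05 e at the transition state of the endo para path and C3 with a charge of 0.04 e at the transition state of the endo meta path. Does the barrier go along with the charge on C3?

Among the four paths, in every pair that differs in both, the lower barrier in electronic energy above the separated molecules at ωB97M-V/def2-TZVP//B3LYP-D3(BJ)/def2-SVP in the gas phase goes with the less positive charge on C3 at the transition state; in three further pairs the barrier differs though that charge does not.

Turn to N1. In rising order of the charge on N1 at the transition state: the endo meta path, -0.25 e; the endo para path, -0.20 e, and the exo meta path, -0.19 e, about the same; the exo para path, -0.16 e. Does the barrier go along with the charge on N1?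

Among the four paths, in every pair that differs in both, the lower barrier in electronic energy above the separated molecules at ωB97M-V/def2-TZVP//B3LYP-D3(BJ)/def2-SVP in the gas phase goes with the less negative charge on N1 at the transition state; in one further pair the barrier differs though that charge does not.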